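`[CuH:3]<-1(<-[C]2N(c3c(C)cc(C)cc3C)CCN2c2c(cc(cc2C)C)C)<-[CH2:4]=[CH:1]1CCOC(c1c(c2c(n(CCCCC)nc2)nc1C)N)=O`

Next to copper Cu3 I see hydride H3, the alkene C1-C4 held side-on, and a ring carbon: `[CuH:3]<-1(<-[C]2N(c3c(C)cc(C)cc3C)CCN2c2c(cc(cc2C)C)C)<-[CH2:4]=[CH:1]1CCOC(c1c(c2c(n(CCCCC)nc2)nc1C)N)=O>>[Cu:3]([CH2:4][CH2:1]CCOC(c1c(c2cnn(c2nc1C)CCCCC)N)=O)<-[C]1N(c2c(C)cc(C)cc2C)CCN1c1c(C)cc(C)cc1C`. In the starting complex Cu3 carries a dimesityl imidazolidinylidene carbene. That carbene stays on copper through the step, and its mesityl rings take no part in the bond changes. C4 is a terminal methylene. C1 carries a chain, and the chain ends in an ester of a fused aromatic ring system with an amino group, a methyl group and a pentyl group. I set that group aside, as none of its bonds changes in the drawing. What happens here is the shift of a hydride from copper to the inner carbon of a bound alkene. Which atoms move? As drawn, C1-H3 forms while Cu3-H3 and Cu3-C1 break. After the step, C4 holds copper as an alkyl carbon. Which way does the hydride add across C1-C4? The drawing set the direction of addition, the calculation did not find it, and the direction that puts Cu3 on C1 is not covered here. Does the hydride go for another group first? Whether the hydride would take another group of the molecule first was not examined. What spin state do I take? All three points were treated as singlets. Now I turn to the shape at the three points. The neural network potential OrbMol v2 supplied the geometries and energies; the potential was trained to reproduce ωB97M-V/def2-TZVPD, and a small network, taught at that level on copper hydride insertions that leave copper on the inner carbon and on like steps at other metals, but on none that leave copper on the end carbon, corrected both geometries and energies. Where does the hydrogen sit at the saddle point? At the saddle point C1-H3 reads 1.60 Å. What does copper do meanwhile? Cu3-H3 is 1.56 Å before the step and 1.61 Å in the transition state. Cu3-C1 is 2.04 Å both before the step and at the transition state. What about the alkene itself? C1-C4 is 1.38 Å before the step and 1.44 Å at the saddle point. No bond lengths are given for the end, as too few were checked. Now I want the energies. The zero is the starting form, in gas-phase electronic energy. The path crosses a saddle point 12.7 kcal/mol above the start. One initial conformer stands behind the barrier. How far downhill does the step run? The end lies 21.0 kcal/mol below the start, which gives 33.7 kcal/mol for the reverse step. One last item goes on my list. The electronic energies contain no zero-point energy, while a hydrogen moves in this step.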